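You asked what gold does to this alkyne, and the answer starts at the drawing: `[Au+:6]<-1(<-[C:7](#[C:3]1c1cc(/C=C/C(=O)OCCc2cc(O)c(O)cc2)cc(c1[NH2:5])[O:1]C)C)<-[P:2](C(C)C)(C(C)C)C(C)C>>[Au:6](<-[P:2](C(C)C)(C(C)C)C(C)C)[C:3]1c2cc(/C=C/C(=O)OCCc3cc(O)c(O)cc3)cc(c2[NH2+:5][C:7]=1C)[O:1]C`

Begin at the far end, at the benzene ring with hydroxy groups on neighbouring carbons. An ethyl chain leads from that ring to an ester oxygen, and the ester carbonyl carbon carries an alkene that reaches a second benzene ring. This ring bears a methoxy group through O1, and on the next ring carbon an amino group, N5 with H5 among its hydrogens. The ring carbon after that holds the alkyne: C3 is attached to the ring, and C7 carries a methyl group. The alkyne carbons C3 and C7 both lend electrons to Au6, the metal at the end of our walk. At the start Au6 bears triisopropylphosphine. The whole is a cation with one charge, computed without a counterion.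

What happens here is the closure of a five-membered ring by a neighbouring heteroatom on a gold-bound alkyne. By the drawing, C7-N5 forms, and Au6-C7 breaks. In the end drawing, Au6 is bonded to C3 and P2, N5 carries a positive charge, and C7 keeps its methyl group. Both geometries and energies were obtained with OrbMol v2 (a neural network potential).

The drawing leaves several questions open. How far apart are N5 and C7 along the path? At the transition state C7-N5 is 2.32 Å, in the product form 1.53 Å. How does gold let go of C7? At the transition state Au6-C7 is 2.86 Å; it is 2.30 Å in the reactant form and 3.16 Å in the product form. What happens on the C3 side of the metal? Au6-C3 moves from 2.31 Å through 2.12 Å at the saddle to 2.07 Å. The angle Au6-C3-C7 runs from 74° in the reactant form to 114° at the transition state and to 135° in the product form. What becomes of the alkyne link itself? In the reactant form C3-C7 is 1.23 Å, at the saddle point 1.26 Å, in the product form 1.33 Å. Does the phosphine stay in place? Au6-P2 is 2.31 Å in the reactant form, 2.31 Å at the saddle point and 2.32 Å in the product form. The angle P2-Au6-C3 is 167° at the saddle and 168° in the product form. What happens between H5 and O1? H5···O1 comes to 2.6 Å at the transition state, against 2.2 Å in the reactant form and 2.9 Å in the product form.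

And the energies? OrbMol v2 aims to copy ωB97M-V/def2-TZVPD; a small network taught at that level on similar steps corrected its electronic energies. Zero-point energy is left out of the electronic energies. Barriers are counted from the starting form, as gas-phase electronic energy, if nothing else is said. The path passes through a saddle point 15.7 kcal/mol above the start in electronic energy. The path was traced from a single initial conformer. The end lies 3.8 kcal/mol below the start in electronic energy. The thermal terms stem from the potential without the correction. The step then carries a barrier that comes to 16.1 kcal/mol in free energy (298 K, one atmosphere, low modes after Grimme), and the free energy of the step at 298 K comes to 0.5 kcal/mol.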